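The alkyne `CCCC[C:2]#[CH:7]` has two unlike ends: C2 bears the butyl chain and C7 bears a hydrogen. The partner `[N-:9]=[N+:5]=[O:6]` is an open chain of three atoms, N9, N5 and O6, drawn with a negative formal charge on N9 and a positive formal charge on N5. Its terminal atoms are unlike as well, one a nitrogen and the other an oxygen, so two pairings are open. Each pairing makes two new bonds and closes a ring of five atoms, with N5 bonded to both N9 and O6 in the ring.

One pairing is drawn as `[N-:9]=[N+:5]=[O:6].CCCC[C:2]#[CH:7]>>CCCC[c:2]1[n:9][n:5][o:6][cH:7]1`: O6-C7 forms, N9-C2 forms, and the product is `CCCCc1conn1`, with the butyl chain on the ring carbon bonded to nitrogen. This path goes by the name substituted carbon at nitrogen. The other pairing is drawn as `[N-:9]=[N+:5]=[O:6].CCCC[C:2]#[CH:7]>>CCCC[c:2]1[o:6][n:5][n:9][cH:7]1`: O6-C2 forms, N9-C7 forms, and the product is `CCCCc1cnno1`, with the butyl chain on the ring carbon bonded to oxygen. This path goes by the name substituted carbon at oxygen.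

From the structures alone, the forecaster reasoned, probably mistakenly, that N9 would be the nucleophilic end of the chain and O6 the electrophilic end (in nitrous oxide the oxygen is usually the nucleophilic end and the terminal nitrogen the electrophilic one). It reasoned that the new bond to oxygen would be the more reluctant of the two, and that the orientation easing this bond should win. The butyl group was thought to donate electron density and to push the largest coefficient of the filled pi orbital onto C7. Having taken O6 for the electrophilic end, the forecaster argued that pairing C7 with O6 would give the better orbital match for that bond, and that C2 closing onto N9 would let the chain stabilize partial positive character at the alkyl-bearing carbon. The forecaster expected that the substituted carbon at nitrogen path would have the lower barrier.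

Here the level is ωB97M-V/def2-TZVP//B3LYP-D3(BJ)/def2-SVP in the gas phase, energies are told in electronic energy and a barrier is measured from the separated molecules, save where something else is named. On the two barriers, the blind forecast that the substituted carbon at nitrogen path would have the lower barrier does not hold: the barrier in electronic energy above the separated molecules at ωB97M-V/def2-TZVP//B3LYP-D3(BJ)/def2-SVP in the gas phase on the substituted carbon at nitrogen path, 28.7 kcal/mol, and that on the substituted carbon at oxygen path, 28.1 kcal/mol, are about the same.

Each path passes through one transition state, in which the reacting atoms form a ring of five atoms. The forming bonds can be read by distance and by bond order, and bond orders are Wiberg bond orders in the IAO basis, at B3LYP-D3(BJ)/def2-SVP. Taking the pairing of C7 with O6, the optimised structure has 2.12 Å for O6-C7 and 2.04 Å for N9-C2 at the transition state of the substituted carbon at nitrogen path. In that structure, O6-C7 has covered 25% of the way to its product bond order, and N9-C2 has covered 30% of the way to its product bond order. With C2 paired to O6, the forming bonds stand at 2.18 Å for O6-C2 and 2.01 Å for N9-C7 at the transition state of the substituted carbon at oxygen path. Here, O6-C2 has covered 22% of the way to its product bond order, and N9-C7 has covered 31% of the way to its product bond order. Seen across the two structures, the transition state is early in both paths.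

Now the two barriers side by side: the barrier in electronic energy above the separated molecules at ωB97M-V/def2-TZVP//B3LYP-D3(BJ)/def2-SVP in the gas phase of the substituted carbon at oxygen path and that of the substituted carbon at nitrogen path lie 0.6 kcal/mol apart, which counts as about the same. The substituted carbon at oxygen path and the substituted carbon at nitrogen path lie too close to name a winner. How far this gap hangs on the method can be read from a second pair of barriers: the barrier in electronic energy above the separated molecules at B3LYP-D3(BJ)/def2-SVP in the gas phase on the substituted carbon at nitrogen path, 23.4 kcal/mol, and that on the substituted carbon at oxygen path, 22.7 kcal/mol, are about the same.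

The two products remain to be compared. C2 is bonded to N9 in one ring and to O6 in the other. For these two rings, the reaction energy in electronic energy between the separate, relaxed molecules of the two sides at ωB97M-V/def2-TZVP//B3LYP-D3(BJ)/def2-SVP in the gas phase on the substituted carbon at oxygen path, -47.0 kcal/mol, is lower than that on the substituted carbon at nitrogen path, -45.0 kcal/mol.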